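`N#C[c:7]1[cH:6][cH:2]o[cH:4]1.C1CC1[CH:8]=[O:3]`

Two new bonds have to be made in this step: C4-C8 forms between a ring carbon of the furan and the carbonyl carbon of the aldehyde, and C2-O3 forms between the opposite ring carbon beside the furan oxygen and the carbonyl oxygen. As drawn, no bond breaks, and four bonds change their order: C8-O3 drops to a single bond, C4-C7 drops to a single bond, C6-C2 drops to a single bond, and C7-C6 rises to a double bond. One molecule, `N#Cc1ccoc1`, is a furan, a five-membered ring of four carbon atoms and one oxygen atom, with a cyano group as its only substituent. The labelled form `N#C[c:7]1[cH:6][cH:2]o[cH:4]1` places that group on C7, which stands next to C4. C6 stands between C7 and C2, and the unlabelled ring oxygen joins C2 to C4. C2, C4 and C6 each carry one hydrogen. The other molecule, `O=CC1CC1`, is cyclopropanecarbaldehyde, written with labels as `C1CC1[CH:8]=[O:3]`: C8 carries one hydrogen, the oxygen O3 and a cyclopropyl group. The atoms C4, C8, O3, C2, C6 and C7 make up the ring of six atoms at the transition state, and the approach is exo. The product `N#C[C:7]1=[CH:6][C@H:2]2O[C@@H:4]1[C@H:8](C1CC1)[O:3]2` is a bicyclic compound with seven ring atoms. C2 and C4 are its bridgeheads, joined by three bridges: the former furan oxygen, the pair C6 and C7, and the pair C8 and O3. The cyano group stays on C7, now an alkene carbon beside the bridgehead C4. The cyclopropyl group stays on C8, now a saturated carbon that also bears O3, C4 and one hydrogen. C2 ends up with two oxygen atoms and one hydrogen.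

As drawn, this reaction is a hetero-Diels-Alder reaction of a diene with a heterodienophile; a card of that class is counted over 32 such reactions that we have computed ourselves, each with a path that joins its two ends; all of them are computed here along the path that takes the exo approach, and pair a furan with an aliphatic aldehyde. The level is ωB97M-V/def2-TZVP//B3LYP-D3(BJ)/def2-SVP in the gas phase, the energies are electronic, and a barrier counts from the separated molecules. The card's barriers have a median of 26.4 kcal/mol; eight of ten lie between 15.7 kcal/mol and 29.3 kcal/mol. Tried on its own members, each left out in turn, the median of the others misses the calculated barrier by 4.7 kcal/mol on the mean; 38% of these estimates lie within two kcal/mol. Left out in its turn, this reaction is given 26.3 kcal/mol. Its calculated barrier is 29.4 kcal/mol. That lies at the upper edge of the span of the card's middle eight tenths. The estimate missed by 3.1 kcal/mol, too low; that is smaller than the card's mean error of 4.7 kcal/mol. At the saddle point, C4-C8: between 1.82 Å and 1.96 Å in eight of ten of the card's reactions, 1.86 Å by the card's estimate, 1.87 Å in the calculation; C2-O3: between 1.90 Å and 2.10 Å in eight of ten of the card's reactions, 2.01 Å by the card's estimate, 1.99 Å in the calculation. Judged by how far the bond changes have come, the transition state is central.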